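`N[C@@H:3]1[C:6](=O)N[C:4](=O)[C@H:2]1O`

At the saddle point the reacting atoms C2, C3, C6 and C4 form a ring of four atoms, and every bond that changes lies in it. The reactant `N[C@@H:3]1[C:6](=O)N[C:4](=O)[C@H:2]1O` is a five-membered cyclic imide. Its ring nitrogen links the two carbonyl carbons C4 and C6. C3 carries the amino group and is bonded to C6. C2 carries the hydroxyl group and is bonded to C4. C2 and C3 are joined directly.

The drawn products show what must happen. C2-C4 breaks and C3-C6 breaks, so the two substituted carbons leave the imide part of the molecule. C2-C3 rises to a double bond, which gives the alkene `N/[CH:3]=[CH:2]/O` with the amino group on one end and the hydroxyl group on the other. C4-C6 forms, and the two carbonyl carbons, still bridged by the nitrogen, close the three-membered ring of `O=[c:6]1[nH][c:4]1=O`. The whole step reads `N[C@@H:3]1[C:6](=O)N[C:4](=O)[C@H:2]1O>>N/[CH:3]=[CH:2]/O.O=[c:6]1[nH][c:4]1=O`.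

The saddle point and the minima on both sides of it were optimised at B3LYP-D3(BJ)/def2-SVP in the gas phase. The other two levels are single points on those structures. Two questions are open. How high is the barrier for splitting one ring into an alkene and a three-membered ring? How does that number move when the level changes?

A convention comes before the energies: unless something else is named, an energy here is an electronic energy at B3LYP-D3(BJ)/def2-SVP in the gas phase, and a barrier is counted from the minimum at the reactant end of the path.

For the climb to the saddle point, the barrier in electronic energy above the minimum at the reactant end of the path in the gas phase, always with the saddle point and the minima on both sides as optimised at B3LYP-D3(BJ)/def2-SVP, comes to 94.3 kcal/mol at B3LYP-D3(BJ)/def2-SVP, 96.5 kcal/mol at M06-2X/def2-TZVP and 97.5 kcal/mol at ωB97M-V/def2-TZVP.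

The energy of the step from end to end comes next, in the same order of levels. The geometry's own level yields a reaction energy of 74.9 kcal/mol in electronic energy between the minima at the two ends of the path at B3LYP-D3(BJ)/def2-SVP in the gas phase. The first single point returns a reaction energy of 75.8 kcal/mol in electronic energy between the minima at the two ends of the path at M06-2X/def2-TZVP//B3LYP-D3(BJ)/def2-SVP in the gas phase. The second single point returns a reaction energy of 79.6 kcal/mol in electronic energy between the minima at the two ends of the path at ωB97M-V/def2-TZVP//B3LYP-D3(BJ)/def2-SVP in the gas phase.

What remains is the distance of each barrier from that of the geometry's own level. For the first of the two, set against B3LYP-D3(BJ)/def2-SVP, M06-2X/def2-TZVP//B3LYP-D3(BJ)/def2-SVP raises the barrier, counted from the minimum at the reactant end of the path, by 2.2 kcal/mol, both in electronic energy in the gas phase. For the second, set against B3LYP-D3(BJ)/def2-SVP, ωB97M-V/def2-TZVP//B3LYP-D3(BJ)/def2-SVP raises the barrier, counted from the minimum at the reactant end of the path, by 3.2 kcal/mol, both in electronic energy in the gas phase.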